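Two bonds have to break in `CC(C)(C)[C:7]1=[CH:5][CH2:1][O:4][S@@:8](=O)[CH2:9]1>>CC(C)(C)[C:7]([CH:5]=[CH2:1])=[CH2:9].O=[S:8]=[O:4]`: C9-S8 and C1-O4. The other four changes are changes of bond order between atoms that stay joined: C9-C7, C5-C1 and O4-S8 each rises to a double bond, and C7-C5 drops to a single bond. As drawn, from left to right, this step is a retro-hetero-Diels-Alder loss of sulfur dioxide from a sultine to a diene. The reactant, `CC(C)(C)[C:7]1=[CH:5][CH2:1][O:4][S@@:8](=O)[CH2:9]1`, is a ring of six atoms, and going round it one meets C7, C5, C1, O4, S8 and C9, with C9 joined back to C7. Its one carbon-carbon double bond is C7-C5, inside the ring. C7 carries a tert-butyl group outside the ring, and C5 carries one hydrogen. C1 and C9 are both methylene carbons: C1 stands between C5 and the ring oxygen O4, and C9 stands between C7 and the sulfur S8. S8 is the stereocentre of the molecule, drawn with one fixed configuration. It bears O4, C9 and a second oxygen, which lies outside the ring and is doubly bonded to it. That sulfur-oxygen double bond stays as drawn on both sides of the arrow, the tert-butyl group stays on C7, and every hydrogen stays on its carbon. The ring is gone in the products. The four carbons C9, C7, C5 and C1 now make up the open chain of the diene `[CH2:1]=[CH:5][C:7](=[CH2:9])C(C)(C)C`, with a methylene end at C9 and another at C1 and the tert-butyl group on an inner carbon, and S8 leaves with its two oxygens as sulfur dioxide, `O=S=O`. The geometries come from B3LYP-D3(BJ)/def2-SVP; the barriers, electronic energies in the gas phase, count from the reactant at its lowest located minimum. The transition state computed for this step is the exo one; the endo one lies lower in energy. 21.7 kcal/mol at B3LYP-D3(BJ)/def2-SVP, 26.1 kcal/mol at ωB97M-V/def2-TZVP: this step's barrier moves by +4.4 kcal/mol between the two. Among the 82 steps of its class computed alike the median move is +5.3 kcal/mol; between +3.5 kcal/mol and +8.0 kcal/mol lie eight of ten: this step lies inside that span. A next step of this class computed alike: its barrier at B3LYP-D3(BJ)/def2-SVP plus the class's median, give or take 2.7 kcal/mol, is what to expect at ωB97M-V/def2-TZVP: it held in eight of ten or more of these steps. This step's own sum, 27.0 kcal/mol, misses its barrier at ωB97M-V/def2-TZVP by 0.9 kcal/mol: within the allowance; taken as it is, the barrier at B3LYP-D3(BJ)/def2-SVP misses that at ωB97M-V/def2-TZVP by 4.4 kcal/mol; this step is one of the 82 steps counted.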